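`COC(=O)[N-:7]/[N+:9](C)=[N:2]/C.FC(F)(F)[C:3]#[CH:5]>>COC(=O)[N:7]1[N:9](C)[N:2](C)[CH:5]=[C:3]1C(F)(F)F`

`COC(=O)[N-:7]/[N+:9](C)=[N:2]/C.Br[C:3]#[CH:5]>>COC(=O)[N:7]1[N:9](C)[N:2](C)[CH:5]=[C:3]1Br`

One class holds both reactions shown: taken from left to right as drawn, either one is a 1,3-dipolar cycloaddition of an azimine to an alkyne.

Same in both reactions: the azimine on the left-hand side, a chain of three nitrogens running N7, N9, N2. N7 carries the methoxycarbonyl group and the formal minus charge. N9 carries a methyl group and the formal plus charge, N2 carries the other methyl group, and N2-N9 is drawn as a double bond. Its partner on the left is a terminal alkyne: C3 triple-bonded to C5, with a hydrogen on C5. The right-hand side of each reaction is a single molecule with a ring of five atoms: N7, N9, N2, C5, C3. Note the changes once, since they are identical for both members. N2-C5 and N7-C3 are new bonds. N2-N9 drops to a single bond, and C5-C3, triple on the left, is drawn double on the right. No bond breaks outright, and the formal charges on N7 and N9 are gone from the right-hand side. The one group that is changed stands on C3: the trifluoromethyl member has a trifluoromethyl group there, joined through its carbon, and the bromo member has a bromine atom. So on the left the group sits directly on an atom whose bonds change, the alkyne carbon that becomes a partner of N7. On the right it is still on that atom, now a ring carbon bonded to N7 and C5.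

Either member's reaction energy is a difference between the separate, relaxed molecules of the two sides: right-hand side less left-hand side; the reaction energies compared are electronic ones, from the single level B3LYP-D3(BJ)/def2-SVP; the four numbers rest on the structures optimised in the gas phase; which member has the lower, that is the more negative, reaction energy is said only for differences above 1.0 kcal/mol.

Taken in the gas phase, the reaction energy is -68.8 kcal/mol in the trifluoromethyl member's case and -65.1 kcal/mol in the bromo member's; the two differ by 3.7 kcal/mol, with the trifluoromethyl member the lower.

In a conductor-like polarizable continuum model of acetonitrile, -61.7 kcal/mol is computed as the reaction energy of the trifluoromethyl member, -57.9 kcal/mol as that of the bromo member; the difference comes to 3.8 kcal/mol, and the lower value belongs to the trifluoromethyl member.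

The difference, the bromo member's reaction energy less the trifluoromethyl member's, is what a formal exchange would cost or give: the bromo member's reaction forwards together with the trifluoromethyl member's backwards.

The shifts from the gas phase to the conductor-like model of acetonitrile are +7.1 kcal/mol (the trifluoromethyl member) and +7.2 kcal/mol (the bromo member); that takes the difference from +3.7 kcal/mol to +3.8 kcal/mol: a change of 0.1 kcal/mol.

In this class, where 570 pairs of 377 reactions are counted, signs aside, the median is 6.7 kcal/mol for a reaction energy's shift and 1.4 kcal/mol for a difference's change, and 3.1 kcal/mol bounds the change in eight pairs out of ten; a lower member is named in the gas phase in 447 pairs; in the conductor-like model of acetonitrile that member stays lower in 399, gives way in 4, and the call is too close in 44; this pair is part of that count.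

If the pair is a new one of this class, the difference in the gas phase is kept as the estimate in the conductor-like model of acetonitrile, with 3.1 kcal/mol either way covering eight cases out of ten; the lower member stays the lower in 399 of 447 pairs that can be ranked; for a single reaction energy the median shift is 6.7 kcal/mol, two times the difference's 1.4 kcal/mol or more; what is measured is the change of medium, not the error of the continuum model.

For this pair the rule is off by 0.1 kcal/mol, a miss within the 3.1 kcal/mol that covers eight pairs in ten; the ranking is the same both times: the trifluoromethyl member lies lower in the gas phase and in the conductor-like model of acetonitrile.

How often such an estimate holds was counted on some computed cases of the class; for further cases it may hold less often.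

With the geometries unchanged, a better level, ωB97M-V/def2-TZVP, gives gas-phase reaction energies of -66.4 kcal/mol for the trifluoromethyl member and -63.8 kcal/mol for the bromo member.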